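`CO[C:9](=[O:1])[C@H:3](C)[Si:6](C)(C)C`

Start with what is on the page. Si6, with its three methyl groups, sits on C3, and C3 also carries one methyl group and one hydrogen. Next door is the ester carbon C9, double-bonded to O1 and bearing a methoxy group. The reaction as drawn is `CO[C:9](=[O:1])[C@H:3](C)[Si:6](C)(C)C>>CO/[C:9]([O:1][Si:6](C)(C)C)=[CH:3]\C`.

As drawn, from left to right, this step is a 1,3-shift of a silyl group from carbon to oxygen.

Reading the two sides, Si6-C3 breaks and Si6-O1 forms, C9-O1 drops to a single bond, and C3-C9 rises to a double bond. The methoxy group stays on C9 and the methyl group stays on C3.

The forecaster pictured silicon bound to C3 and O1 at once on its way across. The forecaster reasoned that silicon copes with that extra bond, which should keep the climb within reach. It thought that breaking Si6-C3 early and disturbing the carbonyl double bond would still cost energy. On the overall balance, the forecaster reasoned that a silicon-oxygen bond is much stronger than a silicon-carbon bond. It expected the trade of a carbonyl double bond for a weaker carbon-carbon double bond to give part of that back. The product should therefore lie below the reactant.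

Now to the saddle point itself. Throughout, barriers are counted from the reactant at its lowest located minimum; unless something else is named they are given in electronic energy, in the gas phase, at ωB97M-V/def2-TZVP//B3LYP-D3(BJ)/def2-SVP. The calculation gives a barrier in electronic energy above the reactant at its lowest located minimum at ωB97M-V/def2-TZVP//B3LYP-D3(BJ)/def2-SVP in the gas phase that comes to 35.2 kcal/mol.

The blind forecast of 32.0 kcal/mol for the barrier in electronic energy above the reactant at its lowest located minimum at ωB97M-V/def2-TZVP//B3LYP-D3(BJ)/def2-SVP in the gas phase was 3.2 kcal/mol too low.

A synthetic chemist will want to see that climb in other kinds of energy. The first stop is a barrier in electronic energy with zero-point energy above the reactant at its lowest located minimum at ωB97M-V/def2-TZVP//B3LYP-D3(BJ)/def2-SVP in the gas phase that comes to 34.0 kcal/mol. The next stop is a barrier in enthalpy above the reactant at its lowest located minimum at ωB97M-V/def2-TZVP//B3LYP-D3(BJ)/def2-SVP in the gas phase that comes to 33.7 kcal/mol.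

The free energy of activation is the gap in free energy between the saddle point and the reactant, the quantity that goes with how fast a step runs.

Here the step has a barrier in free energy (harmonic, 1 atm) above the reactant at its lowest located minimum at ωB97M-V/def2-TZVP//B3LYP-D3(BJ)/def2-SVP in the gas phase that comes to 34.2 kcal/mol. Changing the standard state gives a barrier in free energy (harmonic, 1 M) above the reactant at its lowest located minimum at ωB97M-V/def2-TZVP//B3LYP-D3(BJ)/def2-SVP in the gas phase that comes to 34.2 kcal/mol. Changing the treatment of the low modes instead gives a barrier in free energy (low modes after Grimme, 1 atm) above the reactant at its lowest located minimum at ωB97M-V/def2-TZVP//B3LYP-D3(BJ)/def2-SVP in the gas phase that comes to 34.2 kcal/mol. Making both changes gives a barrier in free energy (low modes after Grimme, 1 M) above the reactant at its lowest located minimum at ωB97M-V/def2-TZVP//B3LYP-D3(BJ)/def2-SVP in the gas phase that comes to 34.2 kcal/mol. Going from electronic energy to free energy (low modes after Grimme, 1 atm) at B3LYP-D3(BJ)/def2-SVP in the gas phase moves the barrier, counted from the reactant at its lowest located minimum, by 1.0 kcal/mol, which counts as about the same.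

So far every count has started from one place. The path itself begins at a minimum of its own, which is a second starting point. The climb then comes out as a barrier in electronic energy above the minimum at the reactant end of the path at ωB97M-V/def2-TZVP//B3LYP-D3(BJ)/def2-SVP in the gas phase that comes to 34.6 kcal/mol.

That leaves the question of where the step leads. The reaction has a 5.3 kcal/mol reaction energy in electronic energy between the separate, relaxed molecules of the two sides at ωB97M-V/def2-TZVP//B3LYP-D3(BJ)/def2-SVP in the gas phase.

The blind forecast of -8.0 kcal/mol for the reaction energy in electronic energy between the separate, relaxed molecules of the two sides at ωB97M-V/def2-TZVP//B3LYP-D3(BJ)/def2-SVP in the gas phase was 13.3 kcal/mol too low.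

The path has a 4.6 kcal/mol reaction energy in electronic energy between the minima at the two ends of the path at ωB97M-V/def2-TZVP//B3LYP-D3(BJ)/def2-SVP in the gas phase.

It also has a 6.2 kcal/mol reaction energy in electronic energy between the minima at the two ends of the path at B3LYP-D3(BJ)/def2-SVP in the gas phase.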